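Can you walk me through this rearrangement from one end of its path to the other?

Gladly, and we will take it slowly, starting at the reactant end. The whole change as drawn is `C=[CH:1][C:8](=O)/[N:6]=[CH:3]\[NH2:9]>>C=[CH:1][C@@H:3]([N:6]=[C:8]=O)[NH2:9]`. Read the left side first. C8 is a carbonyl carbon with three neighbours: its oxygen, N6, and C1, the inner carbon of a vinyl group. N6 is joined by a double bond to C3, and C3 carries the amino nitrogen N9 and one hydrogen.

Now read the right side. C1 is bonded to C3, and it brings its methylene end along. C3 has four neighbours: C1, N6, N9 and its hydrogen. C8 keeps only its oxygen and N6, and these atoms now make up an isocyanate group. The vinyl group has travelled from C8 to C3, across N6.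

From the two drawings, then, one bond forms, C3-C1, and one breaks, C8-C1. C8-N6 rises to a double bond, and C3-N6 drops to a single bond. The transition state holds a ring of four atoms, C1, C8, N6 and C3, and that ring is the part to keep in view.

This leaves three questions. How high is the barrier? Where on the path does the transition state lie? And do C8-C1 and C3-C1 change together, or one after the other?

We need two conventions for what comes next. Here, energies are given in electronic energy at B3LYP-D3(BJ)/def2-SVP in the gas phase, unless something else is named, and a barrier is counted from the minimum at the reactant end of the path. Also, by bond order is meant the Wiberg bond order in the IAO basis, by charge the IAO charge.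

Take the first stop on the path. Measure two things there: the gap between C3 and C1, where the new bond is to be, and the link from C8 to C1. 49% into the stretch of the path in which the bonds change, the electronic energy at B3LYP-D3(BJ)/def2-SVP in the gas phase stands at 42.5 kcal/mol above the minimum at the reactant end of the path; C3-C1 is 2.35 Å long (bond order 0.05), C8-C1 is 1.56 Å long (0.92).

Now go looking for the top of the path. The transition state comes at 73% of the stretch of the path in which the bonds change, and judged by how far the bond changes have come, the transition state is central. The optimised saddle point has a 70.1 kcal/mol barrier in electronic energy above the minimum at the reactant end of the path at B3LYP-D3(BJ)/def2-SVP in the gas phase. Beside it stands a 69.4 kcal/mol barrier in electronic energy above the minimum at the reactant end of the path at ωB97M-V/def2-TZVP//B3LYP-D3(BJ)/def2-SVP in the gas phase.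

That settles the height and the place, and our third question is still open. Does the breaking bond keep pace with the forming one? Along the path C8-C1 and C3-C1 change together.

To see the two bonds side by side, stop once more, a step on from the saddle point, and measure the same two distances. 76% into the stretch of the path in which the bonds change, the electronic energy at B3LYP-D3(BJ)/def2-SVP in the gas phase stands at 69.5 kcal/mol above the minimum at the reactant end of the path; C3-C1 is 1.94 Å long (bond order 0.51), C8-C1 is 1.89 Å long (0.42). At 76% of that stretch the path is not yet at its end: the energy there lies 58.3 kcal/mol above the minimum at the product end of the path. The calculation gives an 11.2 kcal/mol reaction energy in electronic energy between the minima at the two ends of the path at B3LYP-D3(BJ)/def2-SVP in the gas phase.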